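`C[CH:8](C)[C:3](C)(C)[S@@:5](C)=[O:6]`

The bonds to name are H8-O6, H8-C8, C3-S5 and C8-C3, and you find all four labels in the reaction as drawn: `C[CH:8](C)[C:3](C)(C)[S@@:5](C)=[O:6]>>C[C:8](C)=[C:3](C)C.C[S:5][OH:6]`. As drawn, from left to right, this step is a sulfoxide syn elimination.

Let us take that apart, atom by atom. What do you have on the left? One molecule, a sulfoxide, `C[CH:8](C)[C:3](C)(C)[S@@:5](C)=[O:6]`. Its sulfur, S5, carries a methyl group, the oxygen O6 and the carbon C3, and the drawing gives S5 a defined configuration. What sits on C3? Two methyl groups, S5 and the neighbouring carbon C8, so C3 carries no hydrogen at all. And on C8? Two methyl groups of its own, C3 and a single hydrogen, H8. On this side of the arrow O6 bears no hydrogen.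

Now the right side. What do you have there? Two molecules. One is the alkene `C[C:8](C)=[C:3](C)C`, with C8 and C3 joined by a double bond and each of those carbons bearing its two methyl groups. The other is the sulfenic acid `C[S:5][OH:6]`, in which S5 keeps its methyl group and O6, and O6 now carries the former H8.

So what has to happen between the two sides? H8-O6 forms. H8-C8 breaks. C3-S5 breaks. C8-C3 rises to a double bond, and S5-O6 drops to a single bond. That makes one new bond, two lost bonds and two changes of order, all in a single step as drawn, and one molecule becomes two.

Follow the chain of reacting atoms along the drawing: H8 sits on C8, C8 on C3, C3 on S5, and S5 on O6. The hydrogen leaves one end of that chain and arrives at the other end. And which groups stand on or next to these atoms? Methyl groups and nothing else: two on C8, two on C3, one on S5. You will find no other kind of substituent and no formal charge anywhere in the drawing.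

How far along its path does the saddle point of this step lie, and where does it stand among its like?

Counted from the minimum at the reactant end of the path, the energies are electronic, at B3LYP-D3(BJ)/def2-SVP in the gas phase; how far a bond has come is measured by the share made of its change in Wiberg bond order from end to end of the path. 19.3 kcal/mol up to the saddle point, -3.7 kcal/mol from end to end of the path. The saddle point in numbers: H8-O6 1.32 Å (bond order 0.37), H8-C8 1.29 Å (bond order 0.50) and C3-S5 2.52 Å (bond order 0.34). At the saddle point the three forming and breaking bonds have come 49% of their way on the mean; its class, 34 steps computed alike, has a median of 50%, with eight of ten from 49% to 52%: this step lies at the lower edge of that span, within a point of its end. These steps split at their median reaction energy, +1.1 kcal/mol: the half with the lower reaction energies has its saddle points at a median of 50%, the other half at 51%: within a point of each other: in this class the two halves do not part; this step is of the half with the lower reaction energies. Its class beside two others computed alike, in the order of their median reaction energies; each gives that median and the median of how far the bonds have come at the saddle points: 298 steps of the kind a 1,3-dipolar cycloaddition of an azimine to an alkyne: -50.3 kcal/mol, 30%; 162 steps of the kind a [3,3]-sigmatropic rearrangement of an allylic cyanate or thiocyanate to an isocyanate or isothiocyanate: -29.8 kcal/mol, 38%; this step's own class, 34 steps: +1.1 kcal/mol, 50%. In this step's class the bonds have come within 2 points of the class's median in eight of ten or more of the steps: so much to allow for on a next step of the class. The def2-SVP basis is too small for the bonds of oxidised sulfur. On the same geometries the more reliable ωB97M-V/def2-TZVP gives this step a barrier of 32.7 kcal/mol and a reaction energy of +6.1 kcal/mol. In electronic energy the step is therefore uphill, not downhill. At ωB97M-V/def2-TZVP the median reaction energy for this step's class would be about +10 kcal/mol in place of +1.1 kcal/mol.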